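In the reactant, `CO[C:6](=[O:7])[CH-:9][N+:5]#[C:3]c1ccc(Cl)cc1`, a para-chlorophenyl group sits on C3 and a methyl ester group on C9, with C6 as the carbonyl carbon and O7 as the carbonyl oxygen. The product is `CO[c:6]1[o:7][c:3](-c2ccc(Cl)cc2)[n:5][cH:9]1`. As drawn, from left to right, this step is a ring closure of a C-acyl nitrile ylide to an oxazole. The reactant is an open chain in which N5 bears a formal positive charge and is joined by a triple bond to C3 and by a single bond to C9. C9 bears a formal negative charge and one hydrogen, and its remaining bond goes to C6. C6 carries a methoxy group beside its double bond to O7. The product is a neutral five-membered ring made of O7, C3, N5, C9 and C6, in which neither C9 nor N5 has a formal charge. The new bond is C3-O7, between the aryl-bearing carbon and the carbonyl oxygen, and it closes the ring. No bond of the reactant breaks. With the ring written in alternating single and double bonds, C3-N5 drops from triple to double, C6-O7 drops to a single bond, and C9-C6 rises to a double bond. Reaction energies are differences between the reactant and the product, each at its lowest located minimum; both levels are run on one set of geometries, from B3LYP-D3(BJ)/def2-SVP; the comparison is of electronic energies in the gas phase. From B3LYP-D3(BJ)/def2-SVP to B3LYP-D3(BJ)/def2-TZVP this step's reaction energy goes from -25.1 kcal/mol to -22.4 kcal/mol; that is a shift of +2.7 kcal/mol. In this class, with 54 steps counted, the same change of level shifts the reaction energy by +2.3 kcal/mol in the median, by +1.6 kcal/mol to +3.0 kcal/mol in eight of ten; this step is among those counted and lies inside that span. Given a further step of the class, add 2.3 kcal/mol to the value at B3LYP-D3(BJ)/def2-SVP, and the result estimates that step's reaction energy at B3LYP-D3(BJ)/def2-TZVP, allowing 0.7 kcal/mol, as far as that span reaches from the median; what the margin covers is the shift's spread among the counted steps, not the error of either level. Applied to this step, the rule turns -25.1 kcal/mol into -22.8 kcal/mol (plus 2.3 kcal/mol); the value computed at B3LYP-D3(BJ)/def2-TZVP is -22.4 kcal/mol; the difference, 0.4 kcal/mol, is inside the margin; without the median shift the two values lie 2.7 kcal/mol apart. With the geometries unchanged, a better level, ωB97M-V/def2-TZVP, gives this step a reaction energy of -32.9 kcal/mol.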